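Which bonds have to be made and broken in `[CH:6]#[N+:1][NH-:2].C/[CH:5]=[CH:3]/CO>>C[C@H:5]1[CH:6]=[N:1][NH:2][C@@H:3]1CO`?

The step drawn here, read from left to right, is a 1,3-dipolar cycloaddition of a nitrile imine to an alkene.

Two bonds form, C6-C5 and N2-C3, and no bond breaks outright. C5-C3 drops to a single bond. C6-N1 is drawn triple on the left and double on the right.

What are the two molecules? The nitrile imine `[CH:6]#[N+:1][NH-:2]` is a chain of C6, N1 and N2, with one hydrogen on C6, one hydrogen on N2, a formal positive charge on N1 and a formal negative charge on N2. The alkene `C/[CH:5]=[CH:3]/CO` has one hydrogen on each of C5 and C3, a methyl group on C5 and a hydroxymethyl group on C3, trans across the double bond.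

What does the product look like? `C[C@H:5]1[CH:6]=[N:1][NH:2][C@@H:3]1CO` is a neutral ring of five atoms, in the sequence C6, N1, N2, C3, C5. C5 and C3 are stereocentres, each drawn with a defined configuration.

Each barrier stands above the separated molecules; all barriers rest on electronic energies from B3LYP-D3(BJ)/def2-SVP; the structures are the gas-phase ones throughout, and a solvent model is laid on them in single-point calculations.

For this step a barrier of 4.9 kcal/mol in the gas phase stands beside one of 6.8 kcal/mol in a conductor-like polarizable continuum model of toluene: the change of medium shifts the barrier by +1.9 kcal/mol.

Among the steps counted for the class, 217 in all, the barrier shifts by a median of +1.2 kcal/mol, in eight of ten steps by +0.8 kcal/mol to +1.7 kcal/mol; this step belongs to those counted and lies above that span.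

Where a further step of this class comes in, add 1.2 kcal/mol to its barrier in the gas phase to estimate the one in the conductor-like model of toluene; the margin on that is 0.5 kcal/mol, the farthest that the span runs from its median; what the margin covers is the shift's spread among the counted steps, not a model's error.

Carried out on this step, the rule gives 4.9 kcal/mol plus 1.2 kcal/mol, that is 6.1 kcal/mol, while the conductor-like model of toluene gives 6.8 kcal/mol, and that leaves 0.7 kcal/mol, outside the margin; with nothing added the gap would be 1.9 kcal/mol.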